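`C/[CH:4]=[CH:1]/[CH:3]=[CH2:6].C/[CH:7]=[CH:9]/[N+](=O)[O-]>>C[C@@H:4]1[CH:1]=[CH:3][CH2:6][C@@H:9]([N+](=O)[O-])[C@@H:7]1C`

`C/[CH:4]=[CH:1]/[CH:3]=[CH2:6].CS(=O)(=O)/[CH:9]=[CH:7]/C>>CS(=O)(=O)[C@H:9]1[CH2:6][CH:3]=[CH:1][C@H:4](C)[C@@H:7]1C`

One class holds both reactions shown: taken from left to right as drawn, either one is a Diels-Alder reaction.

Both the nitro member and the methylsulfonyl member have the same diene on the left-hand side: a chain of four carbons, C4, C1, C3 and C6, with the double bonds C1-C4 and C6-C3, a methyl group on C4 and a methylene end at C6. The other molecule on the left-hand side of each member has the double bond C9-C7 and a methyl group on C7. The right-hand side of each member is one molecule, built on a ring of six carbons in the sequence C4, C1, C3, C6, C9, C7. The new bonds C6-C9 and C4-C7 close this ring. C1-C4, C6-C3 and C9-C7 each drop to a single bond, and C3-C1 rises to a double bond. The group that is changed is the one on C9: a nitro group, bonded through nitrogen, in the nitro member, and a methylsulfonyl group, bonded through sulfur, in the methylsulfonyl member. On the left-hand side this group sits on C9, an atom of the double bond C9-C7. On the right-hand side it sits on the same atom, now a ring carbon carrying the new bond C6-C9.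

Reaction energies are ranked with their signs, the more negative being the lower, and not ranked at 1.0 kcal/mol or less apart; neither kind of energy has structures of its own: structures and harmonic frequencies are those of B3LYP-D3(BJ)/def2-SVP; what is compared throughout is the reaction energy at B3LYP-D3(BJ)/def2-SVP in the gas phase; for both members the reaction energy is taken between the separate, relaxed molecules of the two sides, right-hand side less left-hand side; the conditions behind a free energy are an ideal gas at 1 atm for each molecule, and 298.15 K; where two molecules become one, the free motion of two is traded for vibration in one, and the entropy so lost puts the reaction energy in free energy above the electronic one. In electronic energy the reaction energy of the nitro member is -44.4 kcal/mol and that of the methylsulfonyl member -46.0 kcal/mol; the two differ by 1.6 kcal/mol, with the methylsulfonyl member the lower. The reaction energies in free energy are -24.1 kcal/mol (the nitro member) and -25.4 kcal/mol (the methylsulfonyl member): the methylsulfonyl member is lower in reaction energy by 1.3 kcal/mol. Subtracting the nitro member's reaction energy from the methylsulfonyl member's gives the energy of a formal exchange: the methylsulfonyl member's reaction forwards, the nitro member's backwards. From electronic energy to free energy, +20.3 kcal/mol is the shift of the nitro member's reaction energy and +20.6 kcal/mol that of the methylsulfonyl member's; the difference was -1.6 kcal/mol and becomes -1.3 kcal/mol: a change of 0.3 kcal/mol. The count for this class covers 3,577 pairs built from 3,821 reactions: the median sizes are 18.9 kcal/mol for the shift of a reaction energy and 0.4 kcal/mol for the change of a difference; in eight pairs out of ten the change stays at 0.8 kcal/mol or less; ranking is possible in electronic energy for 2,301 pairs: in free energy the ranking comes out the same in 2,071, opposite in none, too close to call in 230; this pair is part of that count. If a further pair from the class is to be judged, take the difference in free energy to be its value in electronic energy: within 0.8 kcal/mol of that value eight times out of ten; the ranking is kept in 2,071 of 2,301 ranked pairs; single reaction energies are shifted at least twice as much, 18.9 kcal/mol against 0.4 kcal/mol in the median; agreement between the two settings is counted; the accuracy of the harmonic treatment is a separate matter. Carried over unchanged, this pair's difference would be off by 0.3 kcal/mol, within the 0.8 kcal/mol allowed; and the methylsulfonyl member keeps the lower reaction energy from electronic energy to free energy.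

How often such an estimate holds was counted on some computed cases of the class; for further cases it may hold less often.

With the geometries unchanged, a better level, ωB97M-V/def2-TZVP, gives electronic reaction energies of -46.4 kcal/mol for the nitro member and -43.9 kcal/mol for the methylsulfonyl member. By those values the nitro member has the lower reaction energy, the reverse of the order found above. In free energy, by the same corrections as above, they become -26.1 kcal/mol for the nitro member and -23.3 kcal/mol for the methylsulfonyl member, so there the nitro member has the lower reaction energy, the reverse of the order found above.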